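Two bonds must form in `[CH:9]#[N+:3][S-:2].C/[CH:7]=[N:1]/c1ccc([N+](=O)[O-])cc1>>C[C@@H:7]1[S:2][N:3]=[CH:9][N:1]1c1ccc([N+](=O)[O-])cc1`: C9-N1 and S2-C7. Nothing breaks as drawn. N1-C7 drops to a single bond. C9-N3 is drawn triple on the left and double on the right. Look at the ends: C9 and S2 close off the three-atom chain, while N1 and C7 are the two atoms of the imine double bond. The product carries a five-membered ring.

As drawn, from left to right, this step is a 1,3-dipolar cycloaddition of a nitrile sulfide to an imine.

Now, how high is the barrier of this step? You will hear one saddle point quoted with several numbers, all of them correct. So which number belongs to which kind of energy, and how far apart do they stand? Let us take them one at a time.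

You need a convention before any number. Unless something else is named, barriers are counted from the separated molecules and given in electronic energy, in the gas phase, at ωB97M-V/def2-TZVP//B3LYP-D3(BJ)/def2-SVP. Here the calculation gives a 3.7 kcal/mol barrier in electronic energy above the separated molecules at ωB97M-V/def2-TZVP//B3LYP-D3(BJ)/def2-SVP in the gas phase.

Now walk along the kinds of energy. What does zero-point energy do? Going from electronic energy to electronic energy with zero-point energy at B3LYP-D3(BJ)/def2-SVP in the gas phase raises the barrier, counted from the separated molecules, by 1.7 kcal/mol. For this saddle point you now quote a 5.4 kcal/mol barrier in electronic energy with zero-point energy above the separated molecules at ωB97M-V/def2-TZVP//B3LYP-D3(BJ)/def2-SVP in the gas phase.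

Next, the saddle point carries a 4.5 kcal/mol barrier in enthalpy above the separated molecules at ωB97M-V/def2-TZVP//B3LYP-D3(BJ)/def2-SVP in the gas phase. Going from electronic energy to enthalpy at B3LYP-D3(BJ)/def2-SVP in the gas phase moves the barrier, counted from the separated molecules, by 0.8 kcal/mol: the two values count as about the same.

And free energy, with every vibration treated as harmonic? The calculation arrives at a 16.6 kcal/mol barrier in free energy (harmonic, 1 atm) above the separated molecules at ωB97M-V/def2-TZVP//B3LYP-D3(BJ)/def2-SVP in the gas phase. Going from electronic energy to free energy (harmonic, 1 atm) at B3LYP-D3(BJ)/def2-SVP in the gas phase raises the barrier, counted from the separated molecules, by 12.9 kcal/mol.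

What about the soft vibrations? The treatment of low modes after Grimme gives each vibration an entropy between that of a harmonic oscillator and that of a free rotor, closer to the rotor the softer the vibration, while zero-point energy and enthalpy stay harmonic. With that treatment you quote a 17.2 kcal/mol barrier in free energy (low modes after Grimme, 1 atm) above the separated molecules at ωB97M-V/def2-TZVP//B3LYP-D3(BJ)/def2-SVP in the gas phase. Going from electronic energy to free energy (low modes after Grimme, 1 atm) at B3LYP-D3(BJ)/def2-SVP in the gas phase raises the barrier, counted from the separated molecules, by 13.5 kcal/mol.

One choice remains, the standard state. What happens when you count from a concentration in place of a pressure? The harmonic treatment gives a 14.7 kcal/mol barrier in free energy (harmonic, 1 M) above the separated molecules at ωB97M-V/def2-TZVP//B3LYP-D3(BJ)/def2-SVP in the gas phase. The treatment of soft vibrations gives a 15.3 kcal/mol barrier in free energy (low modes after Grimme, 1 M) above the separated molecules at ωB97M-V/def2-TZVP//B3LYP-D3(BJ)/def2-SVP in the gas phase.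

Where does the step lead? The path ends with a reaction energy that comes to -40.7 kcal/mol in electronic energy between the minima at the two ends of the path at ωB97M-V/def2-TZVP//B3LYP-D3(BJ)/def2-SVP in the gas phase. The same path shows a reaction energy that comes to -35.1 kcal/mol in electronic energy between the minima at the two ends of the path at B3LYP-D3(BJ)/def2-SVP in the gas phase.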